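The ring of five reacting atoms at the saddle point joins three atoms of `[O-:2][N+:9]#[C:4]Br`, namely C4, N9 and O2, to two atoms of `[CH2:3]=[CH:6]C(=O)C(C)(C)C`, namely C6 and C3. As drawn, C4 carries the bromine and is triply bonded to N9, and N9 carries O2. On the other partner, C6 bears the carbonyl group with its tert-butyl group, and C3 is the methylene end of the double bond. The two ends of the first partner thus meet the two ends of the second. Two bonds form, C4-C6 and O2-C3, while C4-N9 drops to a double bond and C6-C3 drops to a single bond. The product `CC(C)(C)C(=O)[C@@H:6]1[CH2:3][O:2][N:9]=[C:4]1Br` keeps the five atoms as a ring, with the bromine still on C4 and the carbonyl group still on C6.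

As drawn, from left to right, this step is a 1,3-dipolar cycloaddition of a nitrile oxide to an alkene.

The saddle point and the minima on both sides were optimised at B3LYP-D3(BJ)/def2-SVP, and each further level discussed here is a single point on those geometries. Two questions are open for this one saddle point. How high does it stand at each level? And how far does the number differ from level to level? In what follows, energies are given in electronic energy at B3LYP-D3(BJ)/def2-SVP in the gas phase, unless something else is named, and a barrier is counted from the separated molecules.

Four single points stand beside the geometry's own level, and the shifts come before the barriers. For the first of them, going from B3LYP-D3(BJ)/def2-SVP to B3LYP/6-31G(d)//B3LYP-D3(BJ)/def2-SVP, in electronic energy in the gas phase, raises the barrier, counted from the separated molecules, by 6.0 kcal/mol. In the second single point, going from B3LYP-D3(BJ)/def2-SVP to PBE0-D3(BJ)/def2-SVP//B3LYP-D3(BJ)/def2-SVP, in electronic energy in the gas phase, moves the barrier, counted from the separated molecules, by 0.9 kcal/mol, which counts as about the same. In the third, going from B3LYP-D3(BJ)/def2-SVP to PBE0-D3(BJ)/def2-TZVP//B3LYP-D3(BJ)/def2-SVP, in electronic energy in the gas phase, raises the barrier, counted from the separated molecules, by 2.4 kcal/mol. In the fourth, going from B3LYP-D3(BJ)/def2-SVP to ωB97X-D/def2-SVP//B3LYP-D3(BJ)/def2-SVP, in electronic energy in the gas phase, raises the barrier, counted from the separated molecules, by 4.8 kcal/mol.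

That leaves the barriers themselves, in the same order of levels. On the geometries optimised at B3LYP-D3(BJ)/def2-SVP, the saddle point's and those of the minima on both sides, the barrier in electronic energy above the separated molecules in the gas phase comes to 4.6 kcal/mol at B3LYP-D3(BJ)/def2-SVP, 10.5 kcal/mol at B3LYP/6-31G(d), 5.5 kcal/mol at PBE0-D3(BJ)/def2-SVP, 7.0 kcal/mol at PBE0-D3(BJ)/def2-TZVP and 9.4 kcal/mol at ωB97X-D/def2-SVP.

Now the whole step, from the two reactants to the closed ring of the product. The calculation has a reaction energy of -47.8 kcal/mol in electronic energy between the separate, relaxed molecules of the two sides at B3LYP-D3(BJ)/def2-SVP in the gas phase. Beside it stands a reaction energy of -45.5 kcal/mol in electronic energy between the separate, relaxed molecules of the two sides at B3LYP/6-31G(d)//B3LYP-D3(BJ)/def2-SVP in the gas phase. The second single point yields a reaction energy of -54.2 kcal/mol in electronic energy between the separate, relaxed molecules of the two sides at PBE0-D3(BJ)/def2-SVP//B3LYP-D3(BJ)/def2-SVP in the gas phase. The third comes to a reaction energy of -52.7 kcal/mol in electronic energy between the separate, relaxed molecules of the two sides at PBE0-D3(BJ)/def2-TZVP//B3LYP-D3(BJ)/def2-SVP in the gas phase. The fourth gives a reaction energy of -53.5 kcal/mol in electronic energy between the separate, relaxed molecules of the two sides at ωB97X-D/def2-SVP//B3LYP-D3(BJ)/def2-SVP in the gas phase.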